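`COC(OC)[C:1]1=[CH:4][CH:3]=[CH:5][C@@H:9]1[B:2](C)C>>COC(OC)[C:1]1=[CH:9][C@@H:5]([B:2](C)C)[CH:3]=[CH:4]1`

`C[B:2](C)[C@H:9]1[CH:5]=[CH:3][CH:4]=[C:1]1Br>>C[B:2](C)[C@@H:5]1[CH:9]=[C:1](Br)[CH:4]=[CH:3]1`

The pair shown is made of two reactions of a single class: from left to right as drawn, a [1,5]-sigmatropic shift of a boryl group around a cyclopentadiene ring each time.

The dimethoxymethyl member and the bromo member share a five-membered carbon ring with two double bonds and a dimethylboryl group on its one saturated ring carbon. In each member the left-hand side has boron, B2, on C9, and the right-hand side is an isomer with boron on C5. Each of these two carbons carries a hydrogen on both sides. Between the two sides, B2-C5 forms and B2-C9 breaks. C9-C1 rises to a double bond, and C3-C4 rises to a double bond. C5-C3 drops to a single bond, and C4-C1 drops to a single bond.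

The one group changed is the substituent on C1. In the dimethoxymethyl member, C1 is bonded to a carbon that carries two methoxy groups and a hydrogen. In the bromo member, C1 is bonded directly to a bromine atom. C1 is itself one end of C9-C1 and of C4-C1, so the group stands on a ring atom whose bonds change. On the left-hand side, that atom is next to C9, the carbon holding boron. On the right-hand side, C9 stands between C1 and C5, the carbon holding boron.

Either member's reaction energy is a difference between the reactant and the product, each at its lowest located minimum: right-hand side less left-hand side; the four numbers rest on the structures optimised in the gas phase; a difference of 1.0 kcal/mol or less is too close to call; above that, the lower reaction energy is the more negative or less positive one; the reaction energies compared are electronic ones, from the single level B3LYP-D3(BJ)/def2-SVP.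

Taken in the gas phase, the reaction energy is 3.5 kcal/mol in the dimethoxymethyl member's case and 1.3 kcal/mol in the bromo member's; the bromo member's reaction energy is the lower of the two, by 2.2 kcal/mol.

In a conductor-like polarizable continuum model of acetonitrile the reaction energy of the dimethoxymethyl member is 3.9 kcal/mol and that of the bromo member 1.1 kcal/mol: the bromo member is lower in reaction energy by 2.8 kcal/mol.

Run the bromo member's reaction forwards and the dimethoxymethyl member's backwards, on paper: the energy of that exchange is the bromo member's reaction energy less the dimethoxymethyl member's.

The shifts from the gas phase to the conductor-like model of acetonitrile are +0.4 kcal/mol (the dimethoxymethyl member) and -0.2 kcal/mol (the bromo member); with its sign, the difference is -2.2 kcal/mol before and -2.8 kcal/mol after the change, 0.6 kcal/mol apart.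

In this class, where 65 pairs of 50 reactions are counted, by size, reaction energies shift by 0.2 kcal/mol in the median and differences change by 0.3 kcal/mol; eight in ten differences change by no more than 0.9 kcal/mol; a lower member can be named in the gas phase in 47 pairs: in the conductor-like model of acetonitrile the same member is lower in 46, the other in none, and the call is too close in 1; that count includes this pair.

On a further pair from this class, the difference in the gas phase is kept as the estimate in the conductor-like model of acetonitrile, with 0.9 kcal/mol either way covering eight cases out of ten; in 46 of the 47 ranked pairs the lower member stays the same; in this class one reaction energy alone shifts no more than a difference changes: 0.2 kcal/mol against 0.3 kcal/mol in the median; what is measured is the change of medium, not the error of the continuum model.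

Held against that rule, this pair's difference changes by 0.6 kcal/mol, within the rule's 0.9 kcal/mol; and the bromo member keeps the lower reaction energy from the gas phase to the conductor-like model of acetonitrile.

How often such an estimate holds was counted on some computed cases of the class; for further cases it may hold less often.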